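Question: how high is the barrier, and how long are the two forming bonds at the transition state, when the two molecules below combine into a bicyclic product?

The forecaster could see the drawn structures, the list of bonds that change, and the level and medium of the calculation. It could see no energy, no length and no bond order. The drawings tell this much: partner A is `C[N-:1][N+:7]#[C:5]C(F)(F)F`, which bears N1, C5 and N7, and partner B is `[CH:3]1=[CH:6]C1`, which bears C3 and C6. In partner A a methyl group sits on N1, which is drawn with a negative formal charge, N7 is drawn with a positive one, and C5 carries the trifluoromethyl group. Partner B is a ring of three carbon atoms with a double bond between C6 and C3. The whole step is `C[N-:1][N+:7]#[C:5]C(F)(F)F.C1[CH:6]=[CH:3]1>>C[N:1]1[N:7]=[C:5](C(F)(F)F)[C@H:6]2C[C@@H:3]12`. C5-C6 forms and N1-C3 forms, so a new ring of five atoms closes onto the three-membered one, and the product is `CN1N=C(C(F)(F)F)[C@H]2C[C@H]21`.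

From these structures the forecaster reasoned that the double bond of the small ring would be an unusually willing partner. It argued that bending the two alkene carbons toward the new bonds should cost little energy, and that the change from the unsaturated small ring to the saturated one should release a good deal of it. On that reasoning the forecaster expected a low barrier. It also expected an early transition state, with new bonds that would still be long and reactants that would hardly have changed their shape.

On the two lengths the forecaster thought that the trifluoromethyl group would draw electron density away from C5 and make that end the electrophilic one. It pictured the alkene as the giver of electrons, so that the main interaction should run from the alkene into the carbon end of partner A. The nitrogen end was expected to engage reluctantly. The forecaster therefore guessed a shorter carbon-carbon contact and a longer nitrogen-carbon contact.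

Now the calculation, beginning with geometry. The reacting atoms form a ring of five atoms at the saddle point, which has a single imaginary frequency of 264i cm-1. The optimised structure shows a C5-C6 distance of 2.44 Å at the transition state. The forecast of 2.20 Å for C5-C6 came out 0.24 Å too short. At the other end of partner A the same structure has an N1-C3 distance of 2.53 Å. For this nitrogen-carbon contact, the forecast of 2.50 Å for N1-C3 came out 0.03 Å too short, which counts as a hit. The path ends with a C5-C6 distance of 1.49 Å at the product end of the path and an N1-C3 distance of 1.44 Å.

How far have the bonds come at the saddle point? A word on definitions: charges are IAO charges and bond orders are Wiberg bond orders in the IAO basis, at B3LYP-D3(BJ)/def2-SVP. The analysis yields a C5-C6 bond order of 0.18 at the transition state and an N1-C3 bond order of 0.15. In terms of progress, on average the two forming bonds stand at 15% of their change in bond order. The double bond of partner B keeps a C6-C3 bond order of 1.75. As to charge passed between the molecules, partner A has given up 0.03 e of charge at the transition state. On the position of the saddle point along the path, the blind forecast that the transition state would be early holds: this is an early transition state.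

The energies remain, and their convention is this: what follows is electronic energy at ωB97M-V/def2-TZVP on geometries from B3LYP-D3(BJ)/def2-SVP in the gas phase wherever nothing else is named, with each barrier counted from the separated molecules. The whole step comes with a reaction energy of -100.1 kcal/mol in electronic energy between the separate, relaxed molecules of the two sides at ωB97M-V/def2-TZVP//B3LYP-D3(BJ)/def2-SVP in the gas phase. The climb to the saddle point comes out as a 2.3 kcal/mol barrier in electronic energy above the separated molecules at ωB97M-V/def2-TZVP//B3LYP-D3(BJ)/def2-SVP in the gas phase. Set against that number, the blind forecast of 6.0 kcal/mol for the barrier in electronic energy above the separated molecules at ωB97M-V/def2-TZVP//B3LYP-D3(BJ)/def2-SVP in the gas phase came out 3.7 kcal/mol too high.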